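`FC(F)[C:5]#[N+:1][S-:3].C/[CH:8]=[N:6]/c1ccc(F)cc1`

Which bonds have to be made and broken among C5, N1, S3, N6 and C8 in `FC(F)[C:5]#[N+:1][S-:3].C/[CH:8]=[N:6]/c1ccc(F)cc1>>C[C@H:8]1[S:3][N:1]=[C:5](C(F)F)[N:6]1c1ccc(F)cc1`? As drawn, from left to right, this step is a 1,3-dipolar cycloaddition of a nitrile sulfide to an imine.

Two bonds form, and I want the pairing straight: C5-N6 joins the carbon end of the nitrile sulfide to the imine nitrogen, and S3-C8 joins its sulfur end to the imine carbon. Nothing is cut right through, and no atom leaves. What goes is bond multiplicity: C5-N1 is drawn triple on the left and double on the right, and N6-C8 drops to a single bond.

Left-hand partner: `FC(F)[C:5]#[N+:1][S-:3]`, the nitrile sulfide, a three-atom chain C5, N1, S3 with a formal plus on N1 and a formal minus on S3. C5 carries the difluoromethyl group. Right-hand partner: `C/[CH:8]=[N:6]/c1ccc(F)cc1`, the imine. Its N6 carries a para-fluorophenyl ring, and its C8 carries a methyl group and one hydrogen.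

Product side: `C[C@H:8]1[S:3][N:1]=[C:5](C(F)F)[N:6]1c1ccc(F)cc1`, a single molecule with no formal charges left, built on a five-membered ring of S3, N1, C5, N6 and C8. Note for later: N6 ends up with three single bonds, one of them the new one to C5. C8 becomes a stereocentre, drawn here as one configuration, while the imine has none at that carbon.

Both reaction energies are taken between the separate, relaxed molecules of the two sides, the reactant side's energy being taken off the product side's; energies, geometries and harmonic frequencies alike come from B3LYP-D3(BJ)/def2-SVP, gas phase; throughout this class two molecules become one. The electronic reaction energy of this step, -47.7 kcal/mol, becomes -44.1 kcal/mol with zero-point energy: the correction amounts to +3.6 kcal/mol. Every vibration keeps some energy even at absolute zero, its zero-point energy; one molecule made from two has more vibrations than the two had together. For the 22,029 computed steps of whatever class in which two molecules become one, the largest with 28 non-hydrogen atoms, around a median of +4.5 kcal/mol, four in five of the corrections lie from +3.4 kcal/mol to +5.6 kcal/mol; so a step of no known class is estimated by its electronic reaction energy plus 4.5 kcal/mol, with 1.1 kcal/mol as the margin. That count is mostly of cycloadditions, though, and a whole class of any kind can lie outside its margin. Counting this class alone, 69 steps give a median correction of +3.9 kcal/mol, four in five between +3.4 kcal/mol and +4.7 kcal/mol; this step's own correction lies inside that range. On a further step of the class the estimate of the reaction energy with zero-point energy is its electronic reaction energy plus 3.9 kcal/mol, give or take 0.8 kcal/mol (how far that range reaches from its median); a margin here is on the correction alone, not on the reaction energy's own accuracy. Here the rule by the count of molecules yields -43.2 kcal/mol and the calculation -44.1 kcal/mol: a gap of 0.9 kcal/mol, inside that rule's margin of 1.1 kcal/mol. With the class known, -47.7 kcal/mol plus 3.9 kcal/mol comes to -43.8 kcal/mol, which leaves 0.3 kcal/mol to the computed -44.1 kcal/mol, inside the class's margin of 0.8 kcal/mol; of the two the class's rule lands nearer.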